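In the diene `CC[C:8]1=[CH:9][CH:4]=[CH:2]C1` the five-membered ring carries an ethyl group on C8, one end of the diene unit, while the other end, C2, bears only hydrogen. In the dienophile `[CH2:3]=[C:5](F)C=O` the carbon C5 carries both a fluorine atom and the formyl group, and C3 is a plain methylene end. Two bonds form, C8-C5 and C2-C3, and the product `CC[C@]12C=C[C@H](C1)C[C@@]2(F)C=O` is a bicyclic alkene. The reacting atoms make up a ring of six atoms at the endo transition state, where the formyl group is s-cis to the reacting C3-C5 double bond.

The forecaster reasoned that the substituents on C5 would make the alkene reactive toward this diene. It thought that the ring would keep the diene ready to react. The forecaster expected extra cost where C8-C5 joins two carbons that both end up without hydrogen, and it guessed a barrier of middling height. For the reaction energy it reasoned that two new single bonds should outweigh two lost pi bonds, and it expected the bicyclic frame to take back part of that release.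

On conventions, what follows is electronic energy at ωB97M-V/def2-TZVP on geometries from B3LYP-D3(BJ)/def2-SVP in the gas phase wherever nothing else is named, with each barrier counted from the separated molecules. For the saddle point the calculation finds a barrier of 11.5 kcal/mol in electronic energy above the separated molecules at ωB97M-V/def2-TZVP//B3LYP-D3(BJ)/def2-SVP in the gas phase. The blind forecast of 15.0 kcal/mol for the barrier in electronic energy above the separated molecules at ωB97M-V/def2-TZVP//B3LYP-D3(BJ)/def2-SVP in the gas phase lies 3.5 kcal/mol over the calculated value. The product side closes with a reaction energy in electronic energy between the separate, relaxed molecules of the two sides at ωB97M-V/def2-TZVP//B3LYP-D3(BJ)/def2-SVP in the gas phase that comes to -31.9 kcal/mol. As for this second quantity, the blind forecast of -31.0 kcal/mol for the reaction energy in electronic energy between the separate, relaxed molecules of the two sides at ωB97M-V/def2-TZVP//B3LYP-D3(BJ)/def2-SVP in the gas phase lies 0.9 kcal/mol over the calculated value and counts as a hit.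

The same saddle point carries other numbers once the kind of energy is changed. With vibrations at rest included, the result is a barrier of 13.4 kcal/mol in electronic energy with zero-point energy above the separated molecules at ωB97M-V/def2-TZVP//B3LYP-D3(BJ)/def2-SVP in the gas phase. The enthalpy of activation is the difference in heat content between transition state and starting point, thermal motion included. Here it amounts to a barrier of 12.7 kcal/mol in enthalpy above the separated molecules at ωB97M-V/def2-TZVP//B3LYP-D3(BJ)/def2-SVP in the gas phase. The step to free energy yields a barrier of 26.7 kcal/mol in free energy (harmonic, 1 atm) above the separated molecules at ωB97M-V/def2-TZVP//B3LYP-D3(BJ)/def2-SVP in the gas phase. Treating the low modes after Grimme leads to a barrier of 27.1 kcal/mol in free energy (low modes after Grimme, 1 atm) above the separated molecules at ωB97M-V/def2-TZVP//B3LYP-D3(BJ)/def2-SVP in the gas phase. Changing the standard state of that last value leaves a barrier of 25.2 kcal/mol in free energy (low modes after Grimme, 1 M) above the separated molecules at ωB97M-V/def2-TZVP//B3LYP-D3(BJ)/def2-SVP in the gas phase.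

The starting point of the count is the remaining choice. The two partners form a complex on the way to the saddle point, and from it the calculation has a barrier of 16.8 kcal/mol in electronic energy above the complex of the two partners at ωB97M-V/def2-TZVP//B3LYP-D3(BJ)/def2-SVP in the gas phase.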